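One open-chain molecule, a nitrogen between two carbon units, with a methyl group on one reacting carbon and an oxygen on another: `C/[CH:4]=[CH:5]\N[CH:3]=[C:7]=O>>C[C@@H:4]1[C:7](=O)[C@@H:3]2N[C@@H:5]21`. Two carbon-carbon bonds form and two carbon-carbon double bonds become single bonds: this pattern the step shares with the other members of its class, steps that start from one molecule, all from a public data set, all recomputed at one level. In the steps of one class the same bonds change and the same ones share an atom; the members have at most 9 non-hydrogen atoms.

Reading the reactant from its methyl end: the methyl group sits on C4, and C4 is doubly bonded to C5, with the methyl group and the nitrogen drawn cis across that bond. C4 and C5 carry one hydrogen each. C5 is bonded to the nitrogen, which carries a hydrogen and links on to C3. C3 carries one hydrogen and is doubly bonded to C7, and C7 is doubly bonded to oxygen, which makes C3, C7 and that oxygen a ketene unit. C3-C5 forms, a new bond between the two carbons that flank the nitrogen. C4-C7 forms, a new bond between the methyl-bearing carbon and the carbon with the oxygen. C3-C7 drops to a single bond, and C5-C4 drops to a single bond. New in the product is a four-membered carbon ring with a ketone at C7, fused along C3-C5 to a three-membered ring closed by the nitrogen. C3 and C5 each now bear the nitrogen, a hydrogen and two ring carbons; C4 bears the methyl group, a hydrogen and two ring carbons.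

One level throughout, B3LYP-D3(BJ)/def2-SVP, gas phase, geometries and harmonic frequencies included; in this class one molecule passes through the saddle point; each barrier is taken from the minimum at the reactant end of the path. A barrier with zero-point energy is the electronic barrier plus the change in the energy that vibrations retain at absolute zero. A correction of +0.5 kcal/mol leads from this step's barrier of 31.2 kcal/mol in electronic energy to 31.7 kcal/mol with zero-point energy. Four in five of 45 counted steps of the class show a correction from -2.5 kcal/mol to -0.2 kcal/mol, median -1.7 kcal/mol; this step's correction lies over that range. With 1.7 kcal/mol taken off, the electronic barrier met the barrier with zero-point energy within 1.5 kcal/mol in at least four of five counted steps; the same serves for a further step of the class. 31.2 kcal/mol less 1.7 kcal/mol leaves 29.5 kcal/mol; computed: 31.7 kcal/mol; the gap, 2.2 kcal/mol, lies outside the margin.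

How often such an estimate holds was counted on some computed cases of the class; for further cases it may hold less often.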